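`C[C:1](C)(O)[C:9](=[O:4])[C:3](=O)O`

You have four bonds to keep your eye on here, C1-C3, C1-C9, C3-C9 and C9-O4, and they all belong to this reaction: `C[C:1](C)(O)[C:9](=[O:4])[C:3](=O)O>>[O+:4]#[C-:9].C[C:1](C)(O)[C:3](=O)O`. What changes in this step is this: a carbon-carbon bond forms, two carbon-carbon bonds break and a carbon-oxygen double bond becomes a triple bond; the class of this step holds steps that start from one molecule, taken from two public data sets and computed anew, that share one pattern of such changes with it. In the steps of one class the same bonds change and the same ones share an atom; the members have at most 10 non-hydrogen atoms.

What do you have at the start? One molecule, an alpha-keto acid with a chain of three labelled carbons. Look at C9: it is a ketone carbon, double-bonded to O4 and single-bonded to C1 and C3. What sits on C1? Two methyl groups and a hydroxyl group, and with C9 that makes four substituents, none of them a hydrogen. C3 is the carbon of the carboxylic acid, with its carbonyl oxygen and its hydroxyl group, and its one carbon neighbour is C9.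

Which atom is taken out of the chain? C9, from between its two neighbours: C1-C9 breaks and C3-C9 breaks, and C9 departs with O4 and nothing else. C1-C3 is the new bond. At the saddle point C1, C3 and C9 form a three-membered ring, and O4 lies outside it. What do you get? Two molecules: carbon monoxide, with C9-O4 drawn as a triple bond, a formal negative charge on C9 and a formal positive charge on O4; and an alpha-hydroxy acid, in which C1 now bears the carboxyl carbon C3 directly.

One level throughout, B3LYP-D3(BJ)/def2-SVP, geometries and harmonic frequencies included; 298.15 K, an ideal gas at 1 atm; in this class one molecule passes through the saddle point; each barrier is taken from the minimum at the reactant end of the path. To reach a free energy of activation the electronic barrier is corrected for zero-point energy, for thermal enthalpy and, through minus the temperature times its change, for entropy. In electronic energy the barrier is 60.3 kcal/mol, in free energy 58.6 kcal/mol: this step's correction comes to -1.7 kcal/mol. 36 steps counted for the class: a median correction of -3.1 kcal/mol, four in five between -4.4 kcal/mol and -2.2 kcal/mol; this step's correction lies over that range. With 3.1 kcal/mol taken off, the electronic barrier met the barrier in free energy within 1.3 kcal/mol in at least four of five counted steps; the same serves for a further step of the class. Here: 57.2 kcal/mol with the median correction, 58.6 kcal/mol by the calculation: 1.4 kcal/mol apart, outside the margin.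

How often such an estimate holds was counted on some computed cases of the class; for further cases it may hold less often.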